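`O=[N+]([O-])/[CH:5]=[CH:4]/[CH:8]=[CH2:9].O=C/[CH:1]=[CH:7]/C(F)(F)F`

Six carbon atoms make up the ring in which the bonds change at the saddle point: C1, C7, C9, C8, C4 and C5. Four of them, C5, C4, C8 and C9, belong to the nitro-substituted diene `O=[N+]([O-])/[CH:5]=[CH:4]/[CH:8]=[CH2:9]`. The other two, C1 and C7, are the alkene carbons of `O=C/[CH:1]=[CH:7]/C(F)(F)F`, where C1 bears the aldehyde group and C7 the trifluoromethyl group.

What has to happen to reach `O=C[C@H:1]1[C@@H:5]([N+](=O)[O-])[CH:4]=[CH:8][CH2:9][C@@H:7]1C(F)(F)F`? C9-C7 forms and C5-C1 forms, which links the methylene end C9 to the carbon with the trifluoromethyl group and the nitro-bearing C5 to the carbon with the aldehyde group. C9-C8 drops to a single bond, C4-C5 drops to a single bond and C7-C1 drops to a single bond. C8-C4 rises to a double bond. The diene is s-cis at the saddle point, and the approach is endo.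

How high does this saddle point lie, and how does the answer depend on the level that is asked? The geometries, the saddle point and the minima on both sides alike, were optimised once, and every further level is a single point on those geometries. One convention comes before any energy: the level is B3LYP-D3(BJ)/def2-SVP in the gas phase and the energies are given in electronic energy, unless something else is named; a barrier is counted from the separated molecules.

What do the barriers look like, level by level? According to the calculations, on the geometries optimised at B3LYP-D3(BJ)/def2-SVP, the saddle point's and those of the minima on both sides, the barrier in electronic energy above the separated molecules in the gas phase comes to 6.5 kcal/mol at B3LYP-D3(BJ)/def2-SVP, 6.6 kcal/mol at B3LYP-D3(BJ)/6-31G(d), 12.8 kcal/mol at B3LYP-D3(BJ)/def2-TZVP, 11.0 kcal/mol at M06-2X/6-311+G(d,p), 8.4 kcal/mol at M06-2X/6-31G(d) and 14.4 kcal/mol at ωB97X-D/6-311+G(d,p).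

What does the ring closure give back? With the geometry's own level the calculation arrives at a reaction energy in electronic energy between the separate, relaxed molecules of the two sides at B3LYP-D3(BJ)/def2-SVP in the gas phase that comes to -46.5 kcal/mol. Next in the list stands a reaction energy in electronic energy between the separate, relaxed molecules of the two sides at B3LYP-D3(BJ)/6-31G(d)//B3LYP-D3(BJ)/def2-SVP in the gas phase that comes to -44.6 kcal/mol. The third entry is a reaction energy in electronic energy between the separate, relaxed molecules of the two sides at B3LYP-D3(BJ)/def2-TZVP//B3LYP-D3(BJ)/def2-SVP in the gas phase that comes to -35.2 kcal/mol. Turning to the next family, on the same geometries, there is a reaction energy in electronic energy between the separate, relaxed molecules of the two sides at M06-2X/6-311+G(d,p)//B3LYP-D3(BJ)/def2-SVP in the gas phase that comes to -48.9 kcal/mol. Its companion is a reaction energy in electronic energy between the separate, relaxed molecules of the two sides at M06-2X/6-31G(d)//B3LYP-D3(BJ)/def2-SVP in the gas phase that comes to -53.2 kcal/mol. The remaining level has a reaction energy in electronic energy between the separate, relaxed molecules of the two sides at ωB97X-D/6-311+G(d,p)//B3LYP-D3(BJ)/def2-SVP in the gas phase that comes to -47.3 kcal/mol.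

How does each barrier stand against the one of the geometry's own level? The levels are taken in the same order. Set against B3LYP-D3(BJ)/def2-SVP, B3LYP-D3(BJ)/6-31G(d)//B3LYP-D3(BJ)/def2-SVP moves the barrier, counted from the separated molecules, by 0.1 kcal/mol, which counts as about the same, both in electronic energy in the gas phase. Set against B3LYP-D3(BJ)/def2-SVP, B3LYP-D3(BJ)/def2-TZVP//B3LYP-D3(BJ)/def2-SVP raises the barrier, counted from the separated molecules, by 6.3 kcal/mol, both in electronic energy in the gas phase.

And the two levels of the second family? Set against B3LYP-D3(BJ)/def2-SVP, M06-2X/6-311+G(d,p)//B3LYP-D3(BJ)/def2-SVP raises the barrier, counted from the separated molecules, by 4.5 kcal/mol, both in electronic energy in the gas phase. Set against B3LYP-D3(BJ)/def2-SVP, M06-2X/6-31G(d)//B3LYP-D3(BJ)/def2-SVP raises the barrier, counted from the separated molecules, by 1.9 kcal/mol, both in electronic energy in the gas phase.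

What of the remaining level? Set against B3LYP-D3(BJ)/def2-SVP, ωB97X-D/6-311+G(d,p)//B3LYP-D3(BJ)/def2-SVP raises the barrier, counted from the separated molecules, by 7.9 kcal/mol, both in electronic energy in the gas phase.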